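At the reactant end of the path, before any bond has started to change, the system is a single molecule, and the reaction as drawn is `O=C(C(F)(F)F)[C:1]1=[CH:7][C@H:3]2[CH:2]=[CH:10][C@@H:11]1[CH2:4][CH2:5]2>>O=C(C(F)(F)F)[c:1]1[cH:7][cH:3][cH:2][cH:10][cH:11]1.[CH2:4]=[CH2:5]`. As drawn, from left to right, this step is a retro-Diels-Alder loss of an alkene from a bicyclooctadiene to an arene.

The reactant `O=C([C:1]1=[CH:7][C@H:3]2[CH:2]=[CH:10][C@@H:11]1[CH2:4][CH2:5]2)C(F)(F)F` is built on two bridgehead carbons, C3 and C11, and three bridges of two atoms each span them. One bridge is C7 and C1, drawn with a double bond. A second is C2 and C10, also drawn with a double bond. The third is C5 and C4, two methylene carbons joined by a single bond. C3 is bonded to C7, C2 and C5, while C11 is bonded to C1, C10 and C4. Each bridgehead bears one hydrogen. The two unsaturated bridges and the bridgeheads make up a six-membered ring, and the two saturated carbons close a second bridge across it.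

C1 carries the one substituent of the skeleton, a trifluoroacetyl group: a carbonyl carbon bonded to C1 and to a trifluoromethyl group. C1 stands directly next to the bridgehead C11. C7 bears a hydrogen and lies between C1 and the other bridgehead, C3. The two bridgeheads therefore differ as drawn: C11 has the acyl-bearing carbon as a direct neighbour, and C3 has it two bonds away. C2 and C10 each bear a hydrogen, and C4 and C5 bear two hydrogens each.

Two bonds break and none forms as drawn: C3-C5 breaks and C11-C4 breaks. The two methylene carbons leave as the unsubstituted alkene `[CH2:4]=[CH2:5]`, and C4-C5 rises to a double bond. The remaining six ring carbons stay joined in their ring. C3-C7, C3-C2, C1-C11 and C11-C10, drawn as single bonds in the reactant, gain double-bond character. C7-C1 and C10-C2 are drawn as double bonds in the reactant and as ring bonds of the arene in the product `O=C([c:1]1[cH:7][cH:3][cH:2][cH:10][cH:11]1)C(F)(F)F`. The trifluoroacetyl group stays on C1 throughout, now as the one substituent of that ring.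

Counted from the minimum at the reactant end of the path, the energies are electronic, at B3LYP-D3(BJ)/def2-SVP in the gas phase; how far a bond has come is measured by the share made of its change in Wiberg bond order from end to end of the path. 29.0 kcal/mol is the barrier, -3.9 kcal/mol the reaction energy. The saddle point has C3-C5 at 2.16 Å (bond order 0.43) and C11-C4 at 2.06 Å (bond order 0.49). There the two breaking bonds have come 51% of their way on the mean; in its class, 43 steps computed alike, the median is 50% and eight of ten lie between 49% and 50%: this step lies at the upper edge of that span, within a point of its end. Of these steps the half with a reaction energy of -10.3 kcal/mol or under has its saddle points at a median of 49%, the other half at 50%: within a point of each other: in this class the two halves do not part; this step is of the less downhill half. Beside two other classes computed alike, from the most downhill on, each with its median reaction energy and the median of how far the bonds have come at its saddle points: a 1,3-dipolar cycloaddition of an azomethine ylide to an alkene, 258 steps: -43.0 kcal/mol, 27%; this step's class, 43 steps: -10.3 kcal/mol, 50%; a retro-Diels-Alder loss of an alkyne from a 7-oxanorbornadiene to a furan, 90 steps: +11.2 kcal/mol, 60%. Within one point of the median of this step's class: there lie eight of ten or more of its steps, and so much a next step of the class has to allow for.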